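Start with what the drawing puts on the ring: `C[SiH:4](C)[C@H:8]1[CH:5]=[CH:2][CH:7]=[C:1]1c1ccoc1>>C[SiH:4](C)[C@@:1]1(c2ccoc2)[CH:8]=[CH:5][CH:2]=[CH:7]1`. You have a five-membered carbon ring in which two neighbouring carbons, C8 and C1, carry the groups. What sits on C8? A hydrogen and a dimethylsilyl group, whose silicon, Si4, bears two methyl groups and its own hydrogen. What sits on C1? A furan ring, bonded through a carbon one atom away from the furan oxygen, and no hydrogen at all. C8 is the one saturated ring carbon. C1 shares a double bond with C7, C2 shares a double bond with C5, and a single bond joins C7 to C2, so the ring holds a diene running from C1 round to C5.

What has changed on the right-hand side? Si4 now stands on C1, so C1 carries both the silyl group and the furan ring and is the saturated ring carbon. C8 keeps its hydrogen and has become part of the diene. Which bonds have to change? Si4-C1 forms and Si4-C8 breaks. The silyl group therefore passes to the neighbouring ring carbon, and no atom leaves the molecule. The ring has to change as well: C8-C5 rises to a double bond, C7-C2 rises to a double bond, C1-C7 drops to a single bond and C2-C5 drops to a single bond. Count the double bonds in the ring and you get two on each side, shifted round by one position. Reactant and product are isomers. How high is the pass between them?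

No structure was relaxed in a solvent: each number there rests on single points at the gas-phase geometries and is set against the gas phase; energies are electronic, at B3LYP-D3(BJ)/def2-SVP, the barrier counted from the minimum at the reactant end of the path; 0.5 kcal/mol or less counts as about the same. For the passage of Si4 from C8 to C1, the calculation finds a barrier of 16.4 kcal/mol in the gas phase. In acetonitrile the conductor-like model lowers the barrier by 0.2 kcal/mol and SMD lowers it by 0.3 kcal/mol: both count as about the same as in the gas phase. In toluene the conductor-like model lowers the barrier by 0.1 kcal/mol and SMD leaves it unchanged to the tenth of a kcal/mol: both count as about the same as in the gas phase. In the conductor-like model the barrier comes out about the same in acetonitrile and in toluene: 0.1 kcal/mol apart. The furan ring stays bonded to C1 on both sides of the step. Charges are IAO charges. The labelled atoms as drawn are the silicon Si4 and the ring carbons C1, C2, C5, C7 and C8, and at them Si4-C1 forms, Si4-C8 breaks, C8-C5 and C7-C2 rise to double bonds, and C1-C7 and C2-C5 drop to single bonds. The labelled atoms bear about as much charge, whatever its sign, at the transition state as at the reactant end of the path. In every 100 steps computed alike whose labelled atoms bear about as much charge, signs aside, at the transition state, acetonitrile in the conductor-like model lowers the barrier in 48, raises it in 17 and leaves it about the same in 35: this step belongs to the 35 with about the same barrier; in SMD acetonitrile leaves this step's barrier about the same.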